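Notes to self on the ene-type step between the ketenimine and the enamine. The forecaster thought of a six-membered cyclic shift as soon as it saw the two structures. It pictured a hydrogen passing from one molecule to the other while a carbon-carbon bond would close between them.

What the drawings themselves say comes next. The whole labelled reaction is `C[C:1](N)=[CH2:7].N=[C:5]=[CH:4][CH3:2]>>[H]/N=[C:5](/[CH:4]=[CH2:2])[C:1](C)(N)[CH3:7]`. For naming, partner A is `[CH3:2][CH:4]=[C:5]=N`, which bears C2, C4, C5 and H2, and partner B is `[CH2:7]=[C:1](C)N`, which bears C1 and C7. H2 sits on the methyl carbon C2. C2-H2 breaks, C7-H2 forms, and C1-C5 forms as the new carbon-carbon bond. C4-C2 rises to a double bond. C5-C4 drops to a single bond, and C1-C7 drops to a single bond as well. The reacting atoms C1, C7, H2, C2, C4 and C5 make a ring of six. In the product `[H]/N=[C:5](/[CH:4]=[CH2:2])[C:1](C)([CH3:7])N`, C1 carries the amino group, two methyl groups and the imine carbon C5, so it is quaternary.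

Now the forecaster's reasoning toward its guesses. The forecaster reasoned that C7 should take up the hydrogen readily, as a proton. It thought that C1 would then be left with iminium-like character supported by the amino group. The forecaster argued that removing the hydrogen from the methyl group would turn C5 into an electron-rich centre. In the forecaster's view the two tendencies should reinforce each other, so the hydrogen transfer would run ahead of the carbon-carbon bond. It therefore expected the new bond to hydrogen to be on its way at the saddle point, while the carbon-carbon distance should stay long. The forecaster reasoned that the approach to C1 would be hampered by its methyl and amino substituents, since C1 should become quaternary. For the barrier, the forecaster thought that thermal ene reactions should cost much. It expected the pairing of the two partners and the conjugation won in the product to bring the cost down. It also expected the quaternary carbon and the lost enamine conjugation to work against that. On the position along the path, the forecaster pictured a saddle point that would be central overall.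

Then the calculation, geometry before energy. The saddle point it finds has C7-H2 at 1.29 Å and C1-C5 at 2.49 Å and C2-H2 at 1.52 Å at the transition state. For reference, the endpoints of the path show C2-H2 at 1.10 Å at the reactant end of the path, and C7-H2 at 1.10 Å at the product end of the path with C1-C5 at 1.55 Å. A word on definitions: the bond orders are of Wiberg's kind, in the IAO basis, at B3LYP-D3(BJ)/def2-SVP. By that count the calculation gives a bond order of 0.58 for C7-H2 at the transition state and a bond order of 0.22 for C1-C5. In terms of progress, C7-H2 has covered 61% of the way to its product bond order, and C1-C5 has covered 24% of the way to its product bond order. For the bond being given up, C2-H2 has covered 64% of the way to its product bond order. As for the sequence, along the path C1-C5 lags behind C7-H2, and along the path C1-C5 lags behind C2-H2. On the shape of the path, along the path the bonds change in one stage. The calculation also gives a synchronicity of 0.74 at the transition state. Over the whole set, on average the three forming and breaking bonds stand at 50% of their change in bond order at the transition state.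

Energies need a convention: unless something else is named, an energy here is an electronic energy at ωB97M-V/def2-TZVP on geometries from B3LYP-D3(BJ)/def2-SVP in the gas phase, and a barrier is counted from the separated molecules. The calculation gives a barrier of 42.1 kcal/mol in electronic energy above the separated molecules at ωB97M-V/def2-TZVP//B3LYP-D3(BJ)/def2-SVP in the gas phase. On the geometry level itself it gives a barrier of 30.1 kcal/mol in electronic energy above the separated molecules at B3LYP-D3(BJ)/def2-SVP in the gas phase. That second number can be split between the partners: the 46.5 kcal/mol of electronic energy to distort partner A, the 17.0 kcal/mol of electronic energy to distort partner B and the electronic interaction energy of -33.4 kcal/mol between them add up to the barrier of 30.1 kcal/mol in electronic energy above the separated molecules at B3LYP-D3(BJ)/def2-SVP in the gas phase. On the frontier orbitals, the gap from the HOMO of partner A to the LUMO of partner B at B3LYP-D3(BJ)/def2-SVP, 7.1 eV, is larger than the gap from the HOMO of partner B to the LUMO of partner A at B3LYP-D3(BJ)/def2-SVP, 5.3 eV.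

Item by item, then. On the new bond to hydrogen: the blind forecast of 1.35 Å for C7-H2 at the transition state came out 0.06 Å too long, which counts as a hit. On the carbon-carbon distance: the forecast of 2.25 Å for C1-C5 came out 0.24 Å too short. On where the saddle point lies: the blind forecast that the transition state would be central holds: the saddle point is central. On the barrier: the blind forecast of 28.0 kcal/mol for the barrier in electronic energy above the separated molecules at ωB97M-V/def2-TZVP//B3LYP-D3(BJ)/def2-SVP in the gas phase came out 14.1 kcal/mol too low.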